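`C[C:4]([CH:9]=[CH2:1])=[CH2:3].C[CH:6]=[S:2]`

Student: Which bonds have to be made and broken when these two molecules join into one ring?

Tutor: Bonds C1-C6 and C3-S2 are the ones to look for in the labelled step: `C[C:4]([CH:9]=[CH2:1])=[CH2:3].C[CH:6]=[S:2]>>C[C:4]1=[CH:9][CH2:1][C@@H:6](C)[S:2][CH2:3]1`. As drawn, from left to right, this step is a hetero-Diels-Alder reaction of a diene with a thiocarbonyl compound. The diene is `[CH2:1]=[CH:9][C:4](=[CH2:3])C`, a chain of four carbons in the order C3, C4, C9, C1, with a methyl group on C4. Its partner is `C[CH:6]=[S:2]`, in which C6 carries a methyl group and a hydrogen. The product is `C[C:4]1=[CH:9][CH2:1][C@@H:6](C)[S:2][CH2:3]1`, one molecule with a six-membered ring made of C1, C9, C4, C3, S2 and C6. C1-C6 forms between a methylene end of the diene and the thiocarbonyl carbon. C3-S2 forms between the other methylene end and the sulfur. No connection between two atoms is lost. C1-C9 drops to a single bond, C4-C3 drops to a single bond, and C6-S2 drops to a single bond. C9-C4 rises to a double bond. C6 is a stereocentre in the product as drawn.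

The class is one in which two molecules become one; a single level serves throughout, B3LYP-D3(BJ)/def2-SVP in the gas phase, for geometries and harmonic frequencies too; for both reaction energies the reactant side's energy is taken off the product side's: a difference between the separate, relaxed molecules of the two sides; 298.15 K, every species an ideal gas at 1 atm; the entropy term means minus the temperature times the entropy of the product side less that of the reactant side, so lost entropy shows as a plus. The correction of this step is +18.0 kcal/mol: its reaction energy is -41.7 kcal/mol in electronic energy and -23.7 kcal/mol in free energy. +14.6 kcal/mol is the entropy term by itself: two freely moving molecules have become one, which trades translation and rotation for vibration; zero-point energy and thermal enthalpy make up the other +3.4 kcal/mol of the correction. For the 30,148 computed steps of whatever class in which two molecules become one, the largest with 28 non-hydrogen atoms, the corrections have +18.1 kcal/mol as their median, and four in five of them lie from +16.0 kcal/mol to +19.8 kcal/mol; for a step whose class is not counted, that gives the rule by the count of molecules: electronic reaction energy plus 18.1 kcal/mol, margin 2.1 kcal/mol. That count is mostly of cycloadditions, though, and a whole class of any kind can lie outside its margin, often at about 15 kcal/mol. In this one class 160 steps are counted: median correction +17.9 kcal/mol, four fifths of them between +16.9 kcal/mol and +18.9 kcal/mol; this step lies inside that range. To estimate the reaction energy in free energy of a further step of this class, add 17.9 kcal/mol to its electronic reaction energy and allow a margin of 1.0 kcal/mol (how far that range reaches from its median: at least four in five of the counted steps stay within that margin); it is the correction's spread that the margin measures: how accurate the reaction energy is at this level is another matter. For this step the count of molecules alone leads to -23.6 kcal/mol, the calculation to -23.7 kcal/mol: a gap of 0.1 kcal/mol, inside the count's margin of 2.1 kcal/mol. The class's rule, worked likewise: -41.7 kcal/mol plus 17.9 kcal/mol gives -23.8 kcal/mol, and that lies 0.1 kcal/mol from the computed -23.7 kcal/mol, inside the class's margin of 1.0 kcal/mol; the two estimates are equally close.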